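An amide group and an imine group sit side by side in `[H]/N=[CH:8]\[C:1]([NH2:9])=[O:5]`, joined by one carbon-carbon single bond. C1 is the amide carbon: it bears O5 by a double bond and the amino group of N9 by a single bond, and its third bond runs to C8. C8 is the imine carbon: it bears one hydrogen and a double bond to an unlabelled nitrogen, which carries a hydrogen of its own. N9 bears two hydrogens.

What does the step make of this molecule? It is drawn as `[H]/N=[CH:8]\[C:1](=[O:5])[NH2:9]>>[O+:5]#[C-:1].[H]/N=[CH:8]\[NH2:9]`. By its class are meant the steps of two public data sets, computed anew, that share its pattern of bonds formed, broken and changed in order between the same elements.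

Which bonds change, and between which atoms? C1 loses both of its single bonds: C1-C8 breaks and C1-N9 breaks. N9-C8 forms, and the amino group now stands on C8. C1-O5 rises to a triple bond. Two bonds break, one forms, and one changes its order. No hydrogen changes its place: N9 keeps both of its hydrogens, and C8 keeps its own. The double bond from C8 to the unlabelled nitrogen stands on both sides of the arrow.

What is new on the product side? The reactant has become two molecules. C1 and O5 leave as carbon monoxide, `[C-:1]#[O+:5]`, with a formal negative charge on C1 and a formal positive charge on O5. The other molecule, `[H]/N=[CH:8]\[NH2:9]`, is formamidine, in which C8 now bears the amino group where it bore C1.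

Which atoms make up the ring of the step? At the saddle point, C1, C8 and N9 form a ring of three atoms, and C1-O5 lies outside it.

Barriers from the minimum at the reactant end of the path, in electronic energy, in the gas phase, on geometries optimised at B3LYP-D3(BJ)/def2-SVP. Between M06-2X/def2-TZVP and ωB97M-V/def2-TZVP this step's barrier moves by +0.6 kcal/mol: from 84.9 kcal/mol to 85.5 kcal/mol. The class's own record, 58 steps computed alike: a median move of +0.1 kcal/mol, eight of ten from -0.9 kcal/mol to +0.8 kcal/mol: this step lies inside that span. The class's median move, +0.1 kcal/mol, is small: what counts on a next step of this class computed alike is the allowance: the barrier at M06-2X/def2-TZVP with the median added came within 1.0 kcal/mol of the barrier at ωB97M-V/def2-TZVP in eight of ten or more of these steps. On this step itself 84.9 kcal/mol with the median added gives 85.0 kcal/mol, 0.5 kcal/mol from the 85.5 kcal/mol at ωB97M-V/def2-TZVP: within that allowance; without the median added the miss is 0.6 kcal/mol; this step is itself among the 58 steps counted.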